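Which bonds have to be made and broken in `[CH:7]#[N+:1][CH2-:9].COC(=O)c1ccc([C:6]#[CH:8])cc1>>COC(=O)c1ccc([C:6]2=[CH:8][CH:7]=[N:1][CH2:9]2)cc1`, and what stands on each side of it?

Two bonds have to be made, C7-C8 and C9-C6, and the triple bond C8-C6 has to give way to a double bond. As drawn, from left to right, this step is a 1,3-dipolar cycloaddition of a nitrile ylide to an alkyne.

Take the left side one molecule at a time. The ylide `[CH:7]#[N+:1][CH2-:9]` is a chain of three heavy atoms: C7 carries one hydrogen and is joined by a triple bond to N1, and N1 is joined by a single bond to C9, a methylene end. Its formal charges sit on neighbouring atoms, plus on N1 and minus on C9. Its partner `[CH:8]#[C:6]c1ccc(C(=O)OC)cc1` is a benzene ring with two groups para to each other, a methyl ester group and an ethynyl group. In the ethynyl group, C6 is the inner carbon, bonded to the benzene ring, and C8 is the outer carbon, which carries one hydrogen.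

The right side is one molecule, `COC(=O)c1ccc([C:6]2=[CH:8][CH:7]=[N:1][CH2:9]2)cc1`, with a five-membered ring made of C6, C8, C7, N1 and C9. The new bond C7-C8 ties the hydrogen-bearing end of the ylide to the outer alkyne carbon, and the new bond C9-C6 ties the methylene end to the inner one. Both triple bonds are gone from this side, and no connection between two atoms is drawn as broken. The ring now holds two double bonds: C8-C6, and one between C7 and N1. The formal charges are gone as well. On the new ring, C6 bears the benzene ring with its para methyl ester group.

The geometries come from B3LYP-D3(BJ)/def2-SVP and stay the same at both levels; reaction energies are differences between the separate, relaxed molecules of the two sides; all energies are electronic energies in the gas phase. This step's reaction energy reads -87.7 kcal/mol at B3LYP/def2-SVP and -93.7 kcal/mol at B3LYP-D3(BJ)/def2-SVP, a shift of -6.0 kcal/mol. In this class, with 296 steps counted, the median shift is -7.3 kcal/mol, with eight of ten between -9.4 kcal/mol and -5.8 kcal/mol; this step is among those counted and lies inside that span. On a further step of the class, take 7.3 kcal/mol off its reaction energy at B3LYP/def2-SVP to estimate the one at B3LYP-D3(BJ)/def2-SVP, give or take 2.1 kcal/mol, as far as that span reaches from the median; what the margin covers is the shift's spread among the counted steps, not the error of either level. This step by the rule: -87.7 kcal/mol less 7.3 kcal/mol comes to -95.0 kcal/mol; the value computed at B3LYP-D3(BJ)/def2-SVP is -93.7 kcal/mol; the difference, 1.3 kcal/mol, is inside the margin.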